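`C[C:3]#[N+:9][S-:1].FC(F)(F)Oc1cccc([CH:5]=[O:2])c1`

On the left, a methyl group sits on C3, N9 stands between C3 and S1, and S1 is the terminal atom, carrying the formal negative charge against the formal positive charge on N9. On the other partner, C5 carries one hydrogen and a benzene ring with a trifluoromethoxy group in the meta position, and O2 is the carbonyl oxygen on C5. The reaction as drawn is `C[C:3]#[N+:9][S-:1].FC(F)(F)Oc1cccc([CH:5]=[O:2])c1>>C[C:3]1=[N:9][S:1][O:2][C@@H:5]1c1cccc(OC(F)(F)F)c1`.

Reading across the arrow: C3-C5 forms and S1-O2 forms. C5-O2 drops to a single bond, and C3-N9 is drawn triple on the left and double on the right. C3, N9, S1, O2 and C5 make up a five-membered ring in the drawn product, the formal charges are gone, and C5 now holds four different substituents: hydrogen, the aryl ring, O2 and C3.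

As drawn, from left to right, this step is a 1,3-dipolar cycloaddition of a nitrile sulfide to a carbonyl group.

This way round is computed here as a rival to the other one; whether partners of these two kinds take it in an experiment is not said here.

The saddle point and the minima on both sides were optimised at B3LYP-D3(BJ)/def2-SVP, and every other level here is a single point on those geometries. Two things are open. What does each of the other levels do to the barrier, and in which direction? And what is the reaction energy at each of them?

Barriers are counted from the complex of the two partners; unless something else is named they are given in electronic energy, in the gas phase, at B3LYP-D3(BJ)/def2-SVP. Barrier shifts come first, one functional after another and one basis set after another. With the dispersion term left out and the basis set swapped, in electronic energy in the gas phase, the change from B3LYP-D3(BJ)/def2-SVP to B3LYP/6-31G(d)//B3LYP-D3(BJ)/def2-SVP raises the barrier, counted from the complex of the two partners, by 1.9 kcal/mol. With the dispersion term left out and the basis set kept, in electronic energy in the gas phase, the change from B3LYP-D3(BJ)/def2-SVP to B3LYP/def2-SVP//B3LYP-D3(BJ)/def2-SVP raises the barrier, counted from the complex of the two partners, by 1.3 kcal/mol. With the dispersion term kept and the basis set swapped, in electronic energy in the gas phase, the change from B3LYP-D3(BJ)/def2-SVP to B3LYP-D3(BJ)/6-31G(d)//B3LYP-D3(BJ)/def2-SVP moves the barrier, counted from the complex of the two partners, by 0.7 kcal/mol, which counts as about the same. For a level from another family on that same swapped basis set, in electronic energy in the gas phase, the change from B3LYP-D3(BJ)/def2-SVP to M06-2X/6-31G(d)//B3LYP-D3(BJ)/def2-SVP raises the barrier, counted from the complex of the two partners, by 4.1 kcal/mol. One level remains, from that family on a third basis set, and for it in electronic energy in the gas phase, the change from B3LYP-D3(BJ)/def2-SVP to M06-2X/def2-TZVP//B3LYP-D3(BJ)/def2-SVP raises the barrier, counted from the complex of the two partners, by 3.9 kcal/mol.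

Now the barriers themselves, in that same order behind the starting level: on the geometries optimised at B3LYP-D3(BJ)/def2-SVP, the saddle point's and those of the minima on both sides, the barrier in electronic energy above the complex of the two partners in the gas phase comes to 20.9 kcal/mol at B3LYP-D3(BJ)/def2-SVP, 22.8 kcal/mol at B3LYP/6-31G(d), 22.2 kcal/mol at B3LYP/def2-SVP, 21.6 kcal/mol at B3LYP-D3(BJ)/6-31G(d), 25.0 kcal/mol at M06-2X/6-31G(d) and 24.8 kcal/mol at M06-2X/def2-TZVP.

Now the other end of the path, level by level in the same order. The starting level has a reaction energy of -3.2 kcal/mol in electronic energy between the minima at the two ends of the path at B3LYP-D3(BJ)/def2-SVP in the gas phase. Next in line stands a reaction energy of -3.1 kcal/mol in electronic energy between the minima at the two ends of the path at B3LYP/6-31G(d)//B3LYP-D3(BJ)/def2-SVP in the gas phase. Then comes a reaction energy of -2.4 kcal/mol in electronic energy between the minima at the two ends of the path at B3LYP/def2-SVP//B3LYP-D3(BJ)/def2-SVP in the gas phase. The entry after that is a reaction energy of -3.9 kcal/mol in electronic energy between the minima at the two ends of the path at B3LYP-D3(BJ)/6-31G(d)//B3LYP-D3(BJ)/def2-SVP in the gas phase. For the other family, the calculation has a reaction energy of -9.5 kcal/mol in electronic energy between the minima at the two ends of the path at M06-2X/6-31G(d)//B3LYP-D3(BJ)/def2-SVP in the gas phase. The series closes with a reaction energy of -12.1 kcal/mol in electronic energy between the minima at the two ends of the path at M06-2X/def2-TZVP//B3LYP-D3(BJ)/def2-SVP in the gas phase.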